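`C[C:4]#[N+:3][S-:9].C[C:5](C)=[CH:1]C=O>>C[C:4]1=[N:3][S:9][C@H:1](C=O)[C:5]1(C)C`

`C[C:4]#[N+:3][S-:9].C[C:5](C)=[CH:1]c1ccco1>>C[C:4]1=[N:3][S:9][C@@H:1](c2ccco2)[C:5]1(C)C`

Read from left to right, both reactions drawn here are of one class: each is a 1,3-dipolar cycloaddition of a nitrile sulfide to an alkene.

The formyl member and the 2-furyl member share the same nitrile sulfide and the same alkene frame. The nitrile sulfide is the chain C4, N3, S9 with a methyl group on C4; it is drawn with a triple bond C4-N3, a formal positive charge on N3 and a formal negative charge on S9. The alkene has the double bond C5-C1; C5 carries two methyl groups, and C1 carries one hydrogen and the group that varies. In each reaction two bonds form: C4-C5 joins the carbon end of the nitrile sulfide to the dimethyl-substituted alkene carbon, and S9-C1 joins the sulfur end to the other alkene carbon. No bond breaks as drawn. C5-C1 drops to a single bond, and C4-N3 is drawn as a double bond in the product. The one changed group sits on C1, an atom that gains a bond: a formyl group in the formyl member, and in the 2-furyl member a furan ring attached through the carbon next to its ring oxygen. Each product is an uncharged five-membered ring of C4, N3, S9, C1 and C5, with a methyl group on C4, two methyl groups on C5, and the varied group and one hydrogen on C1.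

The geometries come from B3LYP-D3(BJ)/def2-SVP for both levels; electronic energy and the gas phase apply to every barrier here; a barrier means, for both members, the height above the separated molecules; two barriers that lie 1.0 kcal/mol or less apart count as too close to call. At B3LYP/def2-SVP one finds a barrier of 16.0 kcal/mol for the formyl member and of 19.0 kcal/mol for the 2-furyl member; the gap is 3.0 kcal/mol, and the lower barrier is the formyl member's. For the formyl member the barrier at B3LYP-D3(BJ)/def2-SVP is 5.8 kcal/mol, for the 2-furyl member it is 8.4 kcal/mol; the gap is 2.6 kcal/mol, and the lower barrier is the formyl member's. The change from B3LYP/def2-SVP to B3LYP-D3(BJ)/def2-SVP moves the formyl member's barrier by -10.2 kcal/mol and the 2-furyl member's by -10.6 kcal/mol; with its sign, as the 2-furyl member's barrier less the formyl member's, the gap reads +3.0 kcal/mol and then +2.6 kcal/mol: a move of 0.4 kcal/mol. Taking the counted pairs of the class together, 522 pairs of 364 reactions, a gap moves by 0.6 kcal/mol in the median where a barrier moves by 9.3 kcal/mol (sizes alone), and by 1.8 kcal/mol or less in eight pairs of ten; counted over the 317 pairs whose gap is called at B3LYP/def2-SVP: the same order at B3LYP-D3(BJ)/def2-SVP in 227, the other order in 8, too close to call in 82; this pair is among those counted. Should a further pair of this class come up, the estimate of the gap at B3LYP-D3(BJ)/def2-SVP is the gap at B3LYP/def2-SVP, to within 1.8 kcal/mol in eight cases of ten; a barrier by itself moves by 9.3 kcal/mol in the median, at least twice as far as a gap (0.6 kcal/mol); none of these numbers says how accurate either level is. For this pair the gap's move is 0.4 kcal/mol: within the 1.8 kcal/mol that covers eight cases of ten; and the order stands: the lower barrier is the formyl member's at B3LYP/def2-SVP and at B3LYP-D3(BJ)/def2-SVP.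

How often such an estimate holds was counted on some computed cases of the class; for further cases it may hold less often.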